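Bonds to make and break in `C[N:1]1[C:4](=[O:7])[C:5](=O)[C:3](Cl)=[C:2]1c1cccc(F)c1>>C/[N:1]=[C:2](\c1cccc(F)c1)[C:3](Cl)=[C:5]=O.[C-:4]#[O+:7]`: N1-C4 and C4-C5 break, and the drawing has no new bond between atoms that were apart. As drawn, from left to right, this step is a loss of carbon monoxide from a pyrrole-2,3-dione to an imidoylketene.

Reactant notes. It is one neutral molecule built on a five-membered ring, and the ring atoms in sequence are N1, C2, C3, C5 and C4, with C4 closing back onto N1. N1 carries a methyl group. C4 is a carbonyl carbon with O7 as its oxygen, and C5 beside it is a second carbonyl carbon, whose oxygen has no label. C3 carries chlorine. C2 carries a phenyl ring with fluorine in the meta position. C2 and C3 share the one carbon-carbon double bond of the five-membered ring.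

Product side: two molecules. One is an open chain, the imidoylketene, with the methyl group on N1 and the chain running through C2 and C3 to C5 and its oxygen. The other is carbon monoxide, just C4 and O7, drawn with a formal minus charge on C4 and a formal plus charge on O7.

Bond by bond: N1-C2 rises to a double bond, giving the imine end of the chain. C3-C2 drops to a single bond. C5-C3 rises to a double bond, and C5 now has two double bonds, one to C3 and one to its oxygen. C4 has lost both ring neighbours, N1 and C5, and O7 is its one partner. C4-O7 rises to a triple bond.

One set of geometries, optimised at B3LYP-D3(BJ)/def2-SVP, serves both levels; the energies are electronic, in the gas phase; each reaction energy is taken between the separate, relaxed molecules of the two sides. For this step the calculation gives a reaction energy of 46.4 kcal/mol at B3LYP-D3(BJ)/def2-SVP and of 35.9 kcal/mol at ωB97M-V/def2-TZVP; that is a shift of -10.5 kcal/mol. Over 226 counted steps of this class, the median shift is -10.5 kcal/mol and eight of ten fall between -11.2 kcal/mol and -9.6 kcal/mol; this step is among those counted and lies inside that span. Given a further step of the class, its reaction energy at B3LYP-D3(BJ)/def2-SVP less 10.5 kcal/mol stands for the one at ωB97M-V/def2-TZVP, with a margin of 0.9 kcal/mol, that span's farthest reach from its median; that margin is on the change of level alone. Worked on this step, 46.4 kcal/mol less 10.5 kcal/mol makes 35.9 kcal/mol: the value at ωB97M-V/def2-TZVP, to the tenth.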